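Which bonds have to be made and broken in `C[S@@:5](=O)[O:4][CH2:3][C:7]#[C:8]c1ccc(F)cc1>>C[S@@:5](=O)(=[O:4])[C:8](c1ccc(F)cc1)=[C:7]=[CH2:3]`?

The step drawn here, read from left to right, is a [2,3] rearrangement of a propargyl sulfinate to an allenyl sulfone.

C8-S5 forms and C3-O4 breaks. The new bond joins the sulfur to the alkyne carbon that carries the fluorophenyl ring, and the broken one separates O4 from the methylene carbon C3.

What stands at these atoms in the reactant? S5 carries a methyl group, a doubly bonded oxygen and the singly bonded O4, which links it to C3. C3 is joined to C7, and C7 is joined to C8 by a triple bond.

What does the product look like? S5 is now a sulfone sulfur, bonded to the methyl group, two oxygens and C8, while C8, C7 and C3 make up an allene that ends in a methylene group.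

How do other bonds change as drawn? O4-S5 rises to a double bond, C7-C3 rises to a double bond, and the triple bond C8-C7 becomes a double bond.

What shape do the reacting atoms take? At the saddle point S5, O4, C3, C7 and C8 form a ring of five atoms.

Every barrier here is an electronic energy at B3LYP-D3(BJ)/def2-SVP; no structure was relaxed in a solvent model: each such model acts on the gas-phase geometries as they are; as its zero a barrier has the reactant at its lowest located minimum.

The barrier of this step is 34.3 kcal/mol in the gas phase, 33.3 kcal/mol in a conductor-like polarizable continuum model of acetonitrile, a shift of -1.0 kcal/mol with the change of medium.

In the class as counted, 79 steps, the barrier shifts by a median of -1.9 kcal/mol, in eight of ten steps by -3.1 kcal/mol to -1.3 kcal/mol; this step belongs to those counted and lies above that span.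

For a further step that belongs to this class, take 1.9 kcal/mol off the value in the gas phase, and the result estimates that step's barrier in the conductor-like model of acetonitrile, in most cases within 1.2 kcal/mol (so far does the span reach from its median); the margin speaks of the shift alone and leaves open whether the continuum model is right; with 1.2 kcal/mol of margin on 1.9 kcal/mol, eight cases of ten share the sign of the shift, while its size runs from -3.1 kcal/mol to -1.3 kcal/mol.

With this step's own numbers the rule reads 34.3 kcal/mol less 1.9 kcal/mol, or 32.4 kcal/mol; the calculation in the conductor-like model of acetonitrile gives 33.3 kcal/mol, a distance of 0.9 kcal/mol, inside the margin; with nothing taken off the gap would be 1.0 kcal/mol; the margin goes by the span's longer side, so a step past the end that lies nearer the median may still be inside it.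

How often such an estimate holds was counted on some computed cases of the class; for further cases it may hold less often.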